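In `C[CH:3]([NH2:7])[CH2:8]N/[C:5](N)=[N:1]\N>>[H]/[N:7]=[CH:3]\C.N[NH:1][C:5]1(N)N[CH2:8]1`, the bonds to be made are C8-C5 and N1-H7, and the bonds to be broken are C3-C8 and N7-H7. Steps of two public data sets, computed anew, with the same pattern of forming, breaking and order-changing bonds between the same elements make up its class. The reactant is a neutral open chain. C3 carries a methyl group, one hydrogen, the amino nitrogen N7 and the methylene carbon C8. N7 carries two hydrogens, and H7 is one of them. C8 is joined through an unlabelled secondary nitrogen to C5. C5 carries a further amino group and a double bond to N1, and N1 carries an amino group of its own, which gives the chain a nitrogen-nitrogen bond at its end. One molecule enters the step and two leave it. C3-C8 breaks, and C8-C5 forms; C8 keeps its bond to the secondary nitrogen throughout, and that nitrogen keeps its bond to C5. N7-H7 breaks and N1-H7 forms, which carries H7 from the nitrogen on C3 to the nitrogen on C5. C3-N7 rises to a double bond, and C5-N1 drops to a single bond. At the saddle point the reacting atoms C3, C8, C5, N1, H7 and N7 form a ring of six atoms. One product is an imine of two carbons, with a methyl group and a hydrogen on C3 and one hydrogen on N7. The other product is an aziridine, a three-membered ring of two carbons and one nitrogen. On its ring carbon C5 stand an amino group and N1, which now bears the former H7 and its amino group. Gas phase, electronic energies, barriers from the minimum at the reactant end of the path; the geometries come from B3LYP-D3(BJ)/def2-SVP. +0.8 kcal/mol: by so much this step's barrier moves from M06-2X/def2-TZVP, 84.5 kcal/mol, to ωB97M-V/def2-TZVP, 85.3 kcal/mol. The 42 steps of its class computed alike show +0.7 kcal/mol in the median for that change, eight of ten between -0.6 kcal/mol and +1.6 kcal/mol: this step lies inside that span. The barrier at M06-2X/def2-TZVP with the class's median added came within 1.3 kcal/mol of the barrier at ωB97M-V/def2-TZVP in eight of ten or more of these steps: allow for as much on a next step of the class. On this step itself 84.5 kcal/mol with the median added gives 85.2 kcal/mol, 0.1 kcal/mol from the 85.3 kcal/mol at ωB97M-V/def2-TZVP: within that allowance; with nothing added the two barriers lie 0.8 kcal/mol apart; this step is one of the 42 steps counted.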